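In the reactant `Cc1ccc(/[CH:9]=[CH:5]\[CH2:2][B:1](C)C)cc1`, boron B1 carries two methyl groups, and its third bond goes to C2, a methylene carbon with two hydrogens. C2 is joined to C5, which bears one hydrogen, and C5 is doubly bonded to C9, which bears one hydrogen and a para-methylphenyl group. The reacting atoms therefore form the chain B1, C2, C5, C9, with boron at one end and the aryl group on the carbon at the other end. The aryl ring is attached to the chain through C9 alone, and its own methyl group stands para to that attachment. The product is `Cc1ccc([C@@H:9]([B:1](C)C)[CH:5]=[CH2:2])cc1`. Here B1 again carries its two methyl groups, but its third bond goes to C9. C9 now bears four different groups: hydrogen, the para-methylphenyl group, B1 and C5. It is a stereocentre, drawn with one defined configuration. C5 still bears one hydrogen and is doubly bonded to C2, which has become a terminal methylene group. The two structures are isomers, neutral as drawn, and every atom of the reactant reappears in the product.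

The step drawn here, read from left to right, is a 1,3-borotropic shift of an allylboron compound.

Read as a list of bond changes, the step is short. B1-C9 forms, and B1-C2 breaks. C2-C5 rises to a double bond, and C5-C9 drops to a single bond. One bond to boron is thus exchanged for another, and the double bond changes its place in the three-carbon chain C2, C5, C9. In both structures C2 is bonded to C5, and C5 is bonded to C9. Boron is bonded to three carbons on each side of the reaction: in the reactant to the two methyl carbons and C2, in the product to the two methyl carbons and C9. The end of the chain that bears boron changes from the methylene carbon to the carbon with the aryl group. The two methyl groups on boron and the para-methylphenyl group on C9 stay attached as drawn in both structures.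

Energies are electronic, at B3LYP-D3(BJ)/def2-SVP in the gas phase, counted from the minimum at the reactant end of the path; how far a bond has come means the share made of its change in Wiberg bond order between the path's two ends. The step has a barrier of 16.3 kcal/mol and a reaction energy of +5.2 kcal/mol. At the saddle point B1-C9 measures 1.82 Å (bond order 0.58) and B1-C2 measures 1.89 Å (bond order 0.53). 54%: so far, on the mean, the two forming and breaking bonds have come at the saddle point; over 52 steps of the class, computed alike, the median is 54%, and the middle eight tenths run from 51% to 58%: this step lies inside that span. These steps split at their median reaction energy, +5.4 kcal/mol: the less uphill half has its saddle points at a median of 53%, the other half at 54%: within a point of each other: in this class the two halves do not part; this step is of the less uphill half. Beside two other classes computed alike, from the most downhill on, each with its median reaction energy and the median of how far the bonds have come at its saddle points: a hydride shift from boron to carbon in the Lewis adduct of a borane and a carbonyl compound, 85 steps: -37.5 kcal/mol, 10%; a [4+2] cycloaddition of an alpha-oxoketene with a carbonyl compound to a 1,3-dioxin-4-one, 91 steps: -23.1 kcal/mol, 24%; this step's class, 52 steps: +5.4 kcal/mol, 54%. On a next step of this step's class allow for 4 points to either side of the class's median: eight of ten or more of its steps lie within that.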